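Which bonds change in the step `C[S@:9](=[O:3])[C:5](C)(C)[CH2:1]CCC#N>>C[S:9][OH:3].C[C:5](C)=[CH:1]CCC#N`, and what barrier does it carry? The reactant `C[S@:9](=[O:3])[C:5](C)(C)[CH2:1]CCC#N` is an open chain. S9 carries a methyl group, O3 through a drawn double bond, and C5, and its configuration is specified as drawn. C5 bears two methyl groups besides S9 and C1, and it has no hydrogen. C1, next to it, is a methylene carbon that bears H1, another hydrogen and a chain of two methylene units ending in the cyano group. As drawn, from left to right, this step is a sulfoxide syn elimination. In the same step, H1-C1 breaks, C5-S9 breaks and H1-O3 forms, while C1-C5 rises to a double bond and S9-O3 drops to a single bond. Two molecules result. In `C[S:9][OH:3]`, sulfur has a new hydroxyl group: O3 bears the former H1, and S9 holds no carbon of the chain. The other product, `C[C:5](C)=[CH:1]CCC#N`, is an alkene in which C5 bears its two methyl groups and C1 bears one hydrogen and the cyano-ended chain. B3LYP-D3(BJ)/def2-SVP, gas phase, for energies, geometries and harmonic frequencies alike; in this class one molecule passes through the saddle point, and both barriers count from the reactant at its lowest located minimum. To the electronic barrier is added the change in zero-point energy, the energy that a molecule's vibrations keep even at absolute zero. For this step the calculation gives 22.6 kcal/mol in electronic energy and 18.4 kcal/mol with zero-point energy: its correction is -4.2 kcal/mol. -3.9 kcal/mol is the median correction over 127 of the class's steps, and -4.3 kcal/mol to -3.6 kcal/mol holds four in five of them; the step told here lies inside that range. To estimate a further step of this class, take 3.9 kcal/mol off its electronic barrier and expect to be within 0.4 kcal/mol, as for at least four in five counted steps. The rule's answer for this step is 18.7 kcal/mol, the calculated barrier 18.4 kcal/mol; they part by 0.3 kcal/mol: inside the margin. On the same geometries the more reliable ωB97M-V/def2-TZVP gives this step an electronic barrier of 34.8 kcal/mol.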